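Problem. For the rearrangement `C/[CH:5]=[C:6](/N)[NH:7][CH2:9]C>>[H]/[N:7]=[C:6](\N)[CH:5](C)[CH2:9]C`, how high is the barrier, and which of the two bonds to the migrating carbon, C9-N7 or C9-C5, has changed further at the transition state? As to the convention of the answer, energies are given in electronic energy at B3LYP-D3/TZVP in the gas phase, unless something else is named, and a barrier is counted from the reactant as the data set optimised it on its own. The energies are the RGD1 data set's own, at B3LYP-D3/TZVP; the set assigned the saddle point to this reaction with a trained classifier and reports no path followed from it at a DFT level; bond orders and charges are ours, at B3LYP-D3(BJ)/def2-SVP on the data set's geometries.

Solution. Begin with the drawn structures. In the reactant `C/[CH:5]=[C:6](/N)[NH:7][CH2:9]C`, C9 is the methylene carbon of an ethyl group on the nitrogen N7. N7 is bonded to C6, which also bears an amino group, and C6 is double-bonded to C5, a carbon with one hydrogen and one methyl group. In the product `[H]/[N:7]=[C:6](\N)[CH:5](C)[CH2:9]C`, the ethyl group sits on C5, and N7 keeps its hydrogen. Two bonds therefore change outright: C9-N7 breaks and C9-C5 forms. Within the three-atom chain, C6-C5 drops to a single bond and N7-C6 rises to a double bond. The step is thus a shift of an alkyl group from one terminus of the chain N7, C6, C5 to the other. The reacting atoms C9, N7, C6 and C5 form a ring of four atoms at the transition state.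

What would one expect for the height of the climb? The forecaster reasoned that a saturated carbon migrating over three atoms could not keep good overlap with both termini at once. It also reasoned that the four-membered ring would force acute angles at C6. The amino group on C6 was expected to help by pushing electron density into the framework, and the forecaster thought that this would take only a small amount off the barrier. For the geometry, the forecaster assumed that both partial bonds would be stretched by roughly the same fraction. Since a relaxed bond from carbon to nitrogen should be the shorter one, it expected the breaking contact to be somewhat shorter than the forming one.

For the climb itself the calculation gives a barrier of 79.9 kcal/mol in electronic energy at B3LYP-D3/TZVP in the gas phase (above the reactant as the data set optimised it on its own). On the barrier: the blind forecast of 52.0 kcal/mol for the barrier in electronic energy at B3LYP-D3/TZVP in the gas phase (above the reactant as the data set optimised it on its own) was 27.9 kcal/mol too low. Between the two sides the calculation gives a -15.4 kcal/mol reaction energy in electronic energy at B3LYP-D3/TZVP in the gas phase (between the molecules of the two sides, each as the data set optimised it on its own). The back reaction accordingly faces a 95.3 kcal/mol reverse barrier in electronic energy at B3LYP-D3/TZVP in the gas phase (above the product as the data set optimised it on its own).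

Next comes the position of C9 in the four-membered ring. The optimised saddle point shows lengths of 2.52 Å for C9-C5 and 2.19 Å for C9-N7 at the transition state. On the forming contact: the forecast of 2.20 Å for C9-C5 was 0.32 Å too short. On the breaking contact: the forecast of 2.10 Å for C9-N7 was 0.09 Å too short, which counts as a hit.

The second part of the question asks how far each bond has changed, and that calls for bond orders. Here the bond orders are of Wiberg's kind, in the IAO basis and the charges are IAO charges, at B3LYP-D3(BJ)/def2-SVP on the data set's geometries. The migrating carbon has a bond order of 0.41 for C9-N7 at the transition state and a bond order of 0.38 for C9-C5. Expressed as shares of the whole change, C9-N7 has made 59% of its change in bond order, and C9-C5 has made 38% of its change in bond order. Comparing the two: at the transition state, C9-C5 is less advanced than C9-N7. The chain that the ethyl group spans shows a bond order of 1.49 for N7-C6 at the transition state and a bond order of 1.24 for C6-C5. As to where the saddle point stands between the two sides, on average the two forming and breaking bonds stand at 49% of their change in bond order, and the transition state is central.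

In short: a barrier of 79.9 kcal/mol in electronic energy at B3LYP-D3/TZVP in the gas phase (above the reactant as the data set optimised it on its own); C9-N7 further along than C9-C5 at the transition state.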